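One bond has to be made in the reaction `COc1ccc(C[CH2:5][C:4](=O)[CH:7]=[N+:1]=[N-:9])cc1>>COc1ccc(C[CH2:5][CH:7]=[C:4]=O)cc1.[N:1]#[N:9]`: C5-C7 forms. Two have to be broken: C5-C4 breaks, and C7-N1 breaks. The step drawn here, read from left to right, is a Wolff rearrangement.

What is the reactant? The molecule `COc1ccc(C[CH2:5][C:4](=O)[CH:7]=[N+:1]=[N-:9])cc1` is a diazo ketone. A benzene ring carries a methoxy group and, para to it, a chain that starts with an unlabelled benzylic methylene and goes on to the methylene C5. C5 is bonded to the carbonyl carbon C4, which bears a double bond to its oxygen. On the other side of C4 stands C7, a carbon with one hydrogen, drawn with a double bond to N1. N1 carries a formal positive charge and has a double bond to the terminal nitrogen N9, which carries a formal negative charge.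

What becomes of the nitrogen atoms? The bond C7-N1 breaks, and N1 and N9 leave the molecule as dinitrogen, `[N:1]#[N:9]`. N1-N9, double as drawn in the reactant, is a triple bond in this product, and both formal charges are gone.

What becomes of the chain? C5-C4 breaks and C5-C7 forms: the methylene C5, with the benzylic carbon and the benzene ring on it, is now bonded to C7. C4-C7 rises to a double bond.

What is new in `COc1ccc(C[CH2:5][CH:7]=[C:4]=O)cc1`? It is a ketene: C7 bears its hydrogen, C5 and a double bond to C4, and C4 bears two double bonds, one to C7 and one to its oxygen.

The geometries come from B3LYP-D3(BJ)/def2-SVP; the barriers, electronic energies in the gas phase, count from the reactant at its lowest located minimum. At M06-2X/def2-TZVP this step's barrier is 38.2 kcal/mol, at ωB97M-V/def2-TZVP 34.2 kcal/mol: a move by -4.0 kcal/mol. In its class, 101 steps computed alike, the same change comes to -4.0 kcal/mol in the median and to between -4.3 kcal/mol and -3.7 kcal/mol in eight of ten: this step lies inside that span. What to allow for on a next step of this class computed alike: 0.3 kcal/mol around the barrier at M06-2X/def2-TZVP with the class's median added, as in eight of ten or more of these steps. On this step itself 38.2 kcal/mol with the median added gives 34.2 kcal/mol, 0.0 kcal/mol from the 34.2 kcal/mol at ωB97M-V/def2-TZVP: within that allowance; taken as it is, the barrier at M06-2X/def2-TZVP misses that at ωB97M-V/def2-TZVP by 4.0 kcal/mol; this step is one of the 101 steps counted.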